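`C/[N+:8]([CH2-:2])=[CH:3]/C#N.Cl[C:9]#[CH:6]>>C[N:8]1[CH2:2][C:9](Cl)=[CH:6][C@H:3]1C#N`

`C/[N+:8]([CH2-:2])=[CH:3]/C#N.C[C:9]#[CH:6]>>C[N:8]1[CH2:2][C:9](C)=[CH:6][C@@H:3]1C#N`

Taken from left to right as drawn, the one reaction is a 1,3-dipolar cycloaddition of an azomethine ylide to an alkyne and so is the other.

Both reactions share one left-hand partner, the azomethine ylide, with a formal plus charge on N8 and a formal minus charge on C2. The second molecule on the left is an alkyne: C6 carries a hydrogen and C9 carries the group. The right-hand side of each reaction is a single molecule, a five-membered ring holding one nitrogen. Two bonds form, C3-C6 and C2-C9, and they close the ring through N8. C6-C9 is a triple bond on the left and a double bond on the right. The double bond at N8 is a single bond on the right, and both formal charges are gone. The one changed group is a chlorine atom in the chloro member and a methyl group in the methyl member. On both sides of the reaction it sits directly on C9, an atom whose bonds change.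

A reaction energy is, for both members, the difference between the separate, relaxed molecules of the two sides, left-hand side subtracted from right-hand side; the same structures, optimised at B3LYP-D3(BJ)/def2-SVP, are used for both kinds of energy, and the harmonic frequencies come from that level; what is compared throughout is the reaction energy at B3LYP-D3(BJ)/def2-SVP in the gas phase; a difference of 1.0 kcal/mol or less is too close to call; above that, the lower reaction energy is the more negative or less positive one; each free energy is that of ideal gases at 1 atm and 298.15 K; both reactions join two molecules into one; the entropy lost with the free motion of two molecules enters only the free energy, with a plus sign.

The chloro member's reaction energy in electronic energy amounts to -79.4 kcal/mol, the methyl member's to -72.2 kcal/mol, so that the chloro member lies 7.2 kcal/mol lower.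

For the reaction energy in free energy the calculation returns -62.5 kcal/mol for the chloro member and -54.5 kcal/mol for the methyl member; the chloro member's reaction energy is the lower of the two, by 8.0 kcal/mol.

The difference, the methyl member's reaction energy less the chloro member's, is what a formal exchange would cost or give: the methyl member's reaction forwards together with the chloro member's backwards.

On going from electronic energy to free energy the reaction energy of the chloro member shifts by +16.9 kcal/mol, the one of the methyl member by +17.7 kcal/mol; the difference was +7.2 kcal/mol and becomes +8.0 kcal/mol: a change of 0.8 kcal/mol.

Within the class (545 counted pairs from 374 reactions), 0.7 kcal/mol is the median size of a difference's change, 17.7 kcal/mol that of a reaction energy's shift; in eight pairs out of ten the change is 1.6 kcal/mol or less; ranking is possible in electronic energy for 468 pairs: in free energy the ranking comes out the same in 429, opposite in none, too close to call in 39; that count includes this pair.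

If a further pair from the class is to be judged, take the difference in free energy to be its value in electronic energy: within 1.6 kcal/mol of that value eight times out of ten; the ranking is kept in 429 of 468 ranked pairs; one reaction energy alone shifts by 17.7 kcal/mol in the median, at least double the 0.7 kcal/mol of a difference; whether the harmonic treatment is right in itself, these counts do not say.

This pair's own difference changes by 0.8 kcal/mol between the two settings, within the rule's 1.6 kcal/mol; the ranking is the same both times: the chloro member lies lower in electronic energy and in free energy.

How often such an estimate holds was counted on some computed cases of the class; for further cases it may hold less often.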